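`CC[O:6][C@:8]1(CC(C)(C)C)[N:1]=[N:9]1`

An ethoxy group and a neopentyl group sit on one ring carbon, C8, in `CC[O:6][C@:8]1(CC(C)(C)C)[N:1]=[N:9]1>>CC[O:6][C:8]CC(C)(C)C.[N:1]#[N:9]`. As drawn, from left to right, this step is a loss of dinitrogen from a diazirine to a carbene. On the reactant side stands one molecule, the diazirine `CC[O:6][C:8]1(CC(C)(C)C)[N:1]=[N:9]1`. Its three-membered ring consists of one carbon and two nitrogens. C8 carries four bonds: to N1, to N9, to the ethoxy oxygen O6 and to the methylene carbon of the neopentyl group. That methylene carbon bears a tert-butyl group. N1 and N9 are joined to each other by a double bond, and each has C8 as its one further neighbour. The product side holds two molecules. One is the carbene `CC[O:6][C:8]CC(C)(C)C`, in which C8 is drawn with two neighbours, O6 and the methylene carbon. The other is dinitrogen `[N:1]#[N:9]`, made up of N1 and N9. Two bonds break, C8-N1 and C8-N9, and each of them joins the ring carbon to a nitrogen. No pair of atoms that stands apart on the reactant side is bonded on the product side. N1-N9 is drawn as a double bond in the ring and as a triple bond in dinitrogen. The energies are electronic, in the gas phase; one set of geometries, optimised at B3LYP-D3(BJ)/def2-SVP, serves both levels; each reaction energy is taken between the separate, relaxed molecules of the two sides. The reaction energy of this step is 3.9 kcal/mol at B3LYP-D3(BJ)/def2-SVP, -4.4 kcal/mol at B3LYP-D3(BJ)/def2-TZVP; the shift is -8.3 kcal/mol; the two levels give the reaction energy opposite signs. Among the 107 steps counted for this class, the median shift is -7.9 kcal/mol and eight of ten fall between -8.5 kcal/mol and -7.2 kcal/mol; among those counted, this step lies inside that span. On a further step of the class, take 7.9 kcal/mol off its reaction energy at B3LYP-D3(BJ)/def2-SVP to estimate the one at B3LYP-D3(BJ)/def2-TZVP, give or take 0.7 kcal/mol, that span's farthest reach from its median; the margin is on the shift between the two levels alone, not on how accurate either level is. Applied to this step, the rule turns 3.9 kcal/mol into -4.0 kcal/mol (less 7.9 kcal/mol); the calculation at B3LYP-D3(BJ)/def2-TZVP has -4.4 kcal/mol, 0.4 kcal/mol away, inside the margin.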